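Which bonds change in `C[Si](C)(C)[C@:9]12[CH:2]=[CH:6][C@H:11]([O:10][C:7]1=O)[CH:4]=[C:3]2Br>>C[Si](C)(C)[c:9]1[cH:2][cH:6][cH:11][cH:4][c:3]1Br.O=[C:7]=[O:10]`, and what margin should I keep on a further step like it?

C9-C7 and C11-O10 are the two bonds that have to break, and no pair of atoms that stand apart in the reactant is joined by a new bond on the product side.

The step drawn here, read from left to right, is a retro-Diels-Alder loss of carbon dioxide from the bicyclic adduct of a 2-pyrone and an alkyne.

Take the reactant first, `C[Si](C)(C)[C@@:9]12[CH:2]=[CH:6][C@@H:11]([CH:4]=[C:3]1Br)[O:10][C:7]2=O`. It is a bicyclic lactone with C9 and C11 as its bridgeheads, and three bridges of two atoms each span them: C2 and C6, C3 and C4, and C7 and O10. C2-C6 and C3-C4 are its two carbon-carbon double bonds. C7 bears a carbonyl oxygen and O10 is the ring oxygen, an ester link between the bridgeheads. C9 bears the trimethylsilyl group, C3 the bromine atom and C11 one hydrogen. C9 and C11 each have four neighbours in the reactant and three in the product.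

Two molecules stand on the product side. One is carbon dioxide, `O=[C:7]=[O:10]`, which holds C7 and O10, and there O10-C7 rises to a double bond. The other, `C[Si](C)(C)[c:9]1[cH:2][cH:6][cH:11][cH:4][c:3]1Br`, is a benzene ring of C9, C2, C6, C11, C4 and C3, with its two substituents on neighbouring carbons.

The geometries come from B3LYP-D3(BJ)/def2-SVP and stay the same at both levels; electronic energies in the gas phase are used throughout; each reaction energy is taken between the separate, relaxed molecules of the two sides.

This step's reaction energy is -48.8 kcal/mol at B3LYP-D3(BJ)/def2-SVP and -45.7 kcal/mol at ωB97M-V/def2-TZVP; that is a shift of +3.1 kcal/mol.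

In this class, with 367 steps counted, the median shift is +3.6 kcal/mol, with eight of ten between +3.0 kcal/mol and +4.4 kcal/mol; this step, one of those counted, lies inside that span.

For a further step of this class, the class's rule gives that step's reaction energy at ωB97M-V/def2-TZVP as the one at B3LYP-D3(BJ)/def2-SVP plus 3.6 kcal/mol, usually to within 0.8 kcal/mol (how far that span reaches from its median); it is the shift's spread that the margin measures: how near either level comes to the true value is another matter.

For this step the rule yields -48.8 kcal/mol plus 3.6 kcal/mol, that is -45.2 kcal/mol, against -45.7 kcal/mol at ωB97M-V/def2-TZVP, 0.5 kcal/mol away, inside the margin.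

How often such an estimate holds was counted on some computed cases of the class; for further cases it may hold less often.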